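Everyone quotes "the barrier" of this step, so which number is actually the barrier?

Begin with the ring of atoms in which the bonds change, and read it off the reaction as drawn: `Cl[C:7]#[N+:1][N-:8]c1ccccc1.COC[N:6]=[CH2:5]>>COC[N:6]1[C:7](Cl)=[N:1][N:8](c2ccccc2)[CH2:5]1`. At the transition state the reacting atoms C7, N1, N8, C5 and N6 form a ring of five. As drawn, from left to right, this step is a 1,3-dipolar cycloaddition of a nitrile imine to an imine. Two bonds form, C7-N6 and N8-C5. In the same step N6-C5 drops to a single bond, and C7-N1, drawn triple on the left, drops to a double bond. The chlorine stays on C7 and the phenyl ring stays on N8.

One saddle point links these structures. How high does it stand? Which kind of energy measures it, and from which starting point is it counted? Unless something else is named, an energy here is an electronic energy at ωB97M-V/def2-TZVP on geometries from B3LYP-D3(BJ)/def2-SVP in the gas phase and a barrier is counted from the separated molecules.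

On that convention the calculation gives a barrier that comes to 2.5 kcal/mol in electronic energy above the separated molecules at ωB97M-V/def2-TZVP//B3LYP-D3(BJ)/def2-SVP in the gas phase. Now walk through the kinds of energy, one at a time. With zero-point energy the saddle point carries a barrier that comes to 3.3 kcal/mol in electronic energy with zero-point energy above the separated molecules at ωB97M-V/def2-TZVP//B3LYP-D3(BJ)/def2-SVP in the gas phase. The enthalpy of activation is the difference in enthalpy between the transition state and its starting point, with the zero-point and thermal energy of the molecules included. For this step that term appears as a barrier that comes to 3.1 kcal/mol in enthalpy above the separated molecules at ωB97M-V/def2-TZVP//B3LYP-D3(BJ)/def2-SVP in the gas phase. Free energy is the next kind, and there we meet a barrier that comes to 15.6 kcal/mol in free energy (harmonic, 1 atm) above the separated molecules at ωB97M-V/def2-TZVP//B3LYP-D3(BJ)/def2-SVP in the gas phase. A separate treatment of the low modes brings a barrier that comes to 16.7 kcal/mol in free energy (low modes after Grimme, 1 atm) above the separated molecules at ωB97M-V/def2-TZVP//B3LYP-D3(BJ)/def2-SVP in the gas phase. A change of standard state then brings a barrier that comes to 14.8 kcal/mol in free energy (low modes after Grimme, 1 M) above the separated molecules at ωB97M-V/def2-TZVP//B3LYP-D3(BJ)/def2-SVP in the gas phase. With harmonic modes, that same standard state brings a barrier that comes to 13.7 kcal/mol in free energy (harmonic, 1 M) above the separated molecules at ωB97M-V/def2-TZVP//B3LYP-D3(BJ)/def2-SVP in the gas phase.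

So far every count began at the separated molecules. The two partners also form a complex, and that minimum at the reactant end of the path is a starting point of its own. From that complex, the calculation arrives at a barrier that comes to 7.7 kcal/mol in electronic energy above the complex of the two partners at ωB97M-V/def2-TZVP//B3LYP-D3(BJ)/def2-SVP in the gas phase. The same zero, with the low modes treated separately, carries a barrier that comes to 8.6 kcal/mol in free energy (low modes after Grimme, 1 M) above the complex of the two partners at ωB97M-V/def2-TZVP//B3LYP-D3(BJ)/def2-SVP in the gas phase.

How far apart do the two zeros lie? Counted from the complex of the two partners the barrier in electronic energy at B3LYP-D3(BJ)/def2-SVP in the gas phase is 7.2 kcal/mol higher than counted from the separated molecules. Keep basis-set superposition in mind: with a double-zeta basis, partners that sit close use each other's basis functions, so the complex and the saddle point both come out a few kcal/mol too low relative to the separated molecules.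

Where does the step lead? The step has a -59.7 kcal/mol reaction energy in electronic energy between the minima at the two ends of the path at B3LYP-D3(BJ)/def2-SVP in the gas phase. It also has a -65.8 kcal/mol reaction energy in electronic energy between the minima at the two ends of the path at ωB97M-V/def2-TZVP//B3LYP-D3(BJ)/def2-SVP in the gas phase.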